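How high is the barrier when this oxygen displaces bromide from bromomethane, and what do the changing bonds look like at the saddle point?

Begin with what the forecaster could see. It saw no computed number, only the drawn structures and which bonds change. Those structures come first: `n1c2c(Cl)cccc2[c:3]([O-:4])c(CN2[C@H](CCCC2)C)c1C.[CH3:1][Br:6]>>[CH3:1][O:4][c:3]1c(c(nc2c1cccc2Cl)C)CN1[C@H](CCCC1)C.[Br-:6]`

What happens here is a displacement of halide from an alkyl halide by an aryloxide.

On the left, O4 bears the formal negative charge and is bonded to the ring carbon C3, and C1 is the methyl carbon bonded to Br6. The carbon next to C3 carries a methylene group joined to the nitrogen of a methylpiperidine ring. O4-C1 forms, C1-Br6 breaks, and bromide leaves as the anion.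

The forecaster pictured O4 attacking C1 from the side opposite the departing bromide. It judged that a methyl carbon and a bromide leaving group would both ease the attack. The forecaster reasoned that the charge on O4 would be spread into the ring system and that the attack would have to draw it back onto oxygen. It expected a real barrier to remain on that account. The forecaster thought that the flanking aminomethyl arm and the peri hydrogen would add to that barrier. It reasoned that the step would release energy overall, with a strong carbon-oxygen bond forming and bromide released. It concluded that the transition state should be somewhat early to central. The forecaster expected C1-Br6 to be moderately stretched there and O4-C1 to stay far longer than its final length.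

Now the calculation.

The energies and structures stem from a neural network potential named OrbMol v2.

Barriers count from the complex of both partners, in gas-phase free energy (298 K and 1 atm, low modes treated after Grimme), if nothing else is said.

For this attack the climb comes to a barrier of 17.9 kcal/mol, and the blind forecast of 14.0 kcal/mol for the barrier turned out 3.9 kcal/mol too low. The path started from a single starting conformer.

Next, the bonds themselves. GFN2-xTB supplied both the charges and the Wiberg bond orders. The calculation assigns O4-C1 with a bond order of 0.34 at the transition state, C1-Br6 with a bond order of 0.55 and C3-O4 with a bond order of 1.33.

Then the lengths, with the bond to bromine taken up now. The bromomethane shows C1-Br6 of length 1.96 Å at the path's start. Beside it stands a C1-Br6 distance of 2.41 Å at the saddle, and the forecast of 2.30 Å for C1-Br6 turned out 0.11 Å too short.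

For the bond to oxygen, the computed structures give O4-C1 measuring 1.44 Å at the path's product end. Against that stands an O4-C1 distance of 1.98 Å at the transition state; the guess of 2.03 Å for O4-C1 turned out 0.05 Å too long. The potential was trained to match ωB97M-V/def2-TZVPD.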